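`COC(=O)C[C@@:2]1([N+:6](C)(C)[O-:8])CC[CH2:3]1`

Note to self on this step. C2 is a ring carbon with two substituents: a methylene arm that ends in the methyl ester group, and N6, a positively charged nitrogen that bears two methyl groups and O8, the oxygen with the negative charge. C3 is the ring neighbour of C2, and H3 is one of the two hydrogens on C3. The ring has four carbon atoms.

The reaction as drawn: `COC(=O)C[C@@:2]1([N+:6](C)(C)[O-:8])CC[CH2:3]1>>COC(=O)C[C:2]1=[CH:3]CC1.C[N:6](C)[OH:8]`

Reading the two sides: H3-O8 forms, H3-C3 breaks, C2-N6 breaks, and C3-C2 rises to a double bond. The ester arm stays on C2. N6 and O8 end up neutral in the second product, and the four-carbon ring survives in the first.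

The step drawn here, read from left to right, is a Cope elimination.

The saddle point and the minima on both sides were optimised at B3LYP-D3(BJ)/def2-SVP, and every other level in these notes is a single point on those geometries. Three things to pin down. How high is the barrier at the geometry's own level? What do the other levels give on the same structures? How far does each number lie from the first one?

The level is B3LYP-D3(BJ)/def2-SVP in the gas phase, the energies are given in electronic energy and a barrier is counted from the reactant at its lowest located minimum, unless something else is named. For the step from the amine-oxide-bearing ring to the two products, the calculation gives a barrier of 21.4 kcal/mol at B3LYP-D3(BJ)/def2-SVP in the gas phase, in electronic energy, above the reactant at its lowest located minimum. Next comes a barrier of 19.6 kcal/mol at B3LYP/def2-SVP//B3LYP-D3(BJ)/def2-SVP in the gas phase, in electronic energy, above the reactant at its lowest located minimum. The single point with the other functional and basis set lands at a barrier of 31.8 kcal/mol at ωB97M-V/def2-TZVP//B3LYP-D3(BJ)/def2-SVP in the gas phase, in electronic energy, above the reactant at its lowest located minimum.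

Now the energy of the reaction itself, with the levels in the same order. The geometry's own level has a 12.2 kcal/mol reaction energy at B3LYP-D3(BJ)/def2-SVP in the gas phase, in electronic energy, between the separate, relaxed molecules of the two sides. After that stands a 0.3 kcal/mol reaction energy at B3LYP/def2-SVP//B3LYP-D3(BJ)/def2-SVP in the gas phase, in electronic energy, between the separate, relaxed molecules of the two sides. The last entry for these notes is an 11.5 kcal/mol reaction energy at ωB97M-V/def2-TZVP//B3LYP-D3(BJ)/def2-SVP in the gas phase, in electronic energy, between the separate, relaxed molecules of the two sides.

Back to the barrier, this time as shifts against the geometry's own level. Taking the dispersion term on its own, at B3LYP-D3(BJ)/def2-SVP, in electronic energy, the D3(BJ) dispersion term raises the barrier, counted from the reactant at its lowest located minimum, by 1.8 kcal/mol. And for the other functional with its basis set, from B3LYP-D3(BJ)/def2-SVP to ωB97M-V/def2-TZVP//B3LYP-D3(BJ)/def2-SVP the barrier, counted from the reactant at its lowest located minimum, rises by 10.4 kcal/mol; both barriers are in electronic energy in the gas phase.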